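The reactant end of the path holds two molecules, a carbodiimide and a carboxylic acid, with every bond as drawn on the left of this scheme: `C[N:6]=[C:3]=[N:1]c1ccc([N+](=O)[O-])cc1.[O:7]=[CH:9][OH:8]>>C/[N:6]=[C:3](/[NH:1]c1ccc([N+](=O)[O-])cc1)[O:7][CH:9]=[O:8]`. The step drawn here, read from left to right, is an addition of a carboxylic acid to a carbodiimide over a ring of six, giving the O-acylisourea. In the carbodiimide the central carbon C3 carries two double bonds, one to N1 and one to N6. N1 bears a benzene ring that carries a nitro group, and N6 bears a methyl group. In the acid, C9 carries a hydrogen atom, the doubly bonded O7 and the singly bonded O8, and H8 sits on O8. Comparing the two sides of the scheme gives the drawn changes. H8 leaves O8 and ends on N1, so the O8-H8 bond breaks and the N1-H8 bond forms. O7 attaches to C3, so C3-O7 is a new bond. On the right of the scheme N1-C3 drops to a single bond, O7-C9 drops to a single bond and C9-O8 rises to a double bond. The oxygen that takes the new bond to C3 is thus the one drawn double in the acid, and the oxygen that gives up H8 becomes the carbonyl oxygen of the product.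

Unless something else is named, barriers are counted from the complex of the two partners and given in electronic energy, in the gas phase, at B3LYP-D3(BJ)/def2-SVP. The charges are IAO charges and the bond orders are of Wiberg's kind, in the IAO basis. The atoms to look at on the way are H8, which must pass from O8 to N1, and O7, which must reach C3. 23% into the stretch of the path in which the bonds change, the electronic energy at B3LYP-D3(BJ)/def2-SVP in the gas phase stands at 8.4 kcal/mol above the complex of the two partners; N1-H8 is 1.57 Å long (bond order 0.20), C3-O7 is 2.29 Å long (0.08), O8-H8 is 1.02 Å long (0.65). Where on this stretch does the transition state lie? The transition state lies at 49% of the stretch of the path in which the bonds change. How high does it stand? The climb comes out as a barrier that comes to 15.3 kcal/mol above the complex of the two partners, in electronic energy at B3LYP-D3(BJ)/def2-SVP in the gas phase. Beside it stands a barrier that comes to 17.3 kcal/mol above the complex of the two partners, in electronic energy at ωB97M-V/def2-TZVP//B3LYP-D3(BJ)/def2-SVP in the gas phase. How far have the three drawn bonds moved at that saddle point? At the transition state the three forming and breaking bonds stand, on average, at 45% of their change in bond order; under 40% counts as early and over 60% as late, so it is central; the per cent of the stretch measures something else, the place on the way. Do N1-H8 and O8-H8, the two bonds at H8, change together or one after the other? Along the path N1-H8 and O8-H8 change together. How does the new bond C3-O7 stand against N1-H8 at the transition state? N1-H8 is further along than C3-O7 at the transition state. And against the breaking bond O8-H8? O8-H8 is further along than C3-O7 at the transition state. Where along the stretch does each bond reach the midpoint of its change? N1-H8 reaches half of its change at 48% of the stretch of the path in which the bonds change; O8-H8 reaches half of its change at 48% of that stretch; C3-O7 reaches half of its change at 63% of that stretch. The path runs in one stage.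

Attention returns to H8, now at N1, and to O7 at C3. 96% into the stretch of the path in which the bonds change, the electronic energy at B3LYP-D3(BJ)/def2-SVP in the gas phase stands at 0.6 kcal/mol below the complex of the two partners; N1-H8 is 1.02 Å long (bond order 0.79), C3-O7 is 1.51 Å long (0.82), O8-H8 is 1.67 Å long (0.10). From the point at 96% of that stretch the energy has 5.0 kcal/mol yet to fall to the minimum at the product end of the path. The step has a -5.6 kcal/mol reaction energy between the minima at the two ends of the path, in electronic energy at B3LYP-D3(BJ)/def2-SVP in the gas phase.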